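`C[C:6]#[N+:5][N-:7]/[CH:4]=[N:3]/c1ccc(C#N)cc1`

A methyl group sits on C6 and a phenyl ring with a para cyano group sits on N3, the two atoms that meet in the step `C[C:6]#[N+:5][N-:7]/[CH:4]=[N:3]/c1ccc(C#N)cc1>>C[c:6]1[n:5][n:7][cH:4][n:3]1-c1ccc(C#N)cc1`. The step drawn here, read from left to right, is a ring closure of an N-imidoyl nitrile imine to a 4H-1,2,4-triazole. The reactant is a single open chain, and C4, the carbon between N7 and N3, carries one hydrogen. Its nitrile imine part is drawn with a triple bond C6-N5, a formal plus charge on N5 and a formal minus charge on N7. Its imidoyl part is drawn with a double bond C4-N3, and N7-C4 is drawn as a single bond. The product is one neutral molecule with a five-membered ring, and both formal charges are gone from its drawing. The one new bond is C6-N3, which joins the carbon end of the nitrile imine to the imine nitrogen and closes the ring. The drawing has no bond that breaks, and no atom leaves the molecule. Written with alternating bonds, the ring has C6-N5 as a double bond; N7-C4 rises to a double bond and C4-N3 drops to a single bond. The methyl group now stands on a ring carbon, and the cyanophenyl ring stands on the ring nitrogen right beside it. For both reaction energies the reactant side's energy is taken off the product side's: a difference between the reactant and the product, each at its lowest located minimum; the level is B3LYP-D3(BJ)/def2-SVP in the gas phase, for geometries and harmonic frequencies too; the class is one in which one molecule becomes another. This step has an electronic reaction energy of -45.4 kcal/mol; with zero-point energy it stands at -43.2 kcal/mol: a correction of +2.2 kcal/mol. Every vibration keeps some energy even at absolute zero, its zero-point energy, and the correction is the change of that energy; no molecule is gained or lost here, so the correction reflects stiffer or softer vibrations, not more or fewer of them. Over all 17,607 computed steps in which one molecule becomes another, whatever their class, none larger than 26 non-hydrogen atoms, the middle one of the corrections is 0.0 kcal/mol; four in five stay between -0.9 kcal/mol and +1.9 kcal/mol; where no class is known, the rule by the count of molecules adds nothing to the electronic reaction energy; keep a margin of 1.9 kcal/mol. Among 65 counted steps of this class the median correction is +2.4 kcal/mol; +2.1 kcal/mol to +2.7 kcal/mol holds four in five; this step lies inside that range. The class's rule gives a further step's reaction energy with zero-point energy as its electronic reaction energy plus 2.4 kcal/mol, and its margin is 0.3 kcal/mol, that range's farthest reach from its median, which covers at least four in five of the counted steps; what the margin covers is the correction's spread, not the error of a reaction energy. This step by the count of molecules: -45.4 kcal/mol unchanged, against -43.2 kcal/mol from the calculation, a gap of 2.2 kcal/mol, outside the count's margin of 1.9 kcal/mol. The class's rule on this step: -45.4 kcal/mol plus 2.4 kcal/mol gives -43.0 kcal/mol, which lies 0.2 kcal/mol from the computed -43.2 kcal/mol, inside the class's margin of 0.3 kcal/mol; the nearer estimate is the class's. This step's electronic reaction energy is better taken from ωB97M-V/def2-TZVP, which on the same geometries gives -53.2 kcal/mol.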